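The methoxy member: `C/[N+:3]([CH2-:1])=[CH:5]/C.CO[CH:4]=[CH2:6]>>CO[C@H:4]1[C@H:5](C)[N:3](C)[CH2:1][CH2:6]1`. The methylseleno member: `C/[N+:3]([CH2-:1])=[CH:5]/C.C[Se][CH:4]=[CH2:6]>>C[Se][C@@H:4]1[C@@H:5](C)[N:3](C)[CH2:1][CH2:6]1`. The pair shown is made of two reactions of a single class: from left to right as drawn, a 1,3-dipolar cycloaddition of an azomethine ylide to an alkene each time.

The methoxy member and the methylseleno member differ in one group: a methoxy group in the one stands as a methylseleno group in the other. On the left-hand side of each reaction stand two separate molecules: the azomethine ylide, a chain of C1, N3 and C5 with a positive charge on N3 and a negative charge on C1, and the alkene with its C4-C6 double bond. On the right-hand side stands one uncharged molecule with a five-membered ring of N3, C1, C6, C4 and C5. Two bonds are new there: C5-C4 and C1-C6. The C4-C6 double bond drops to a single bond, and the C5-N3 double bond drops to a single bond. The varied group sits directly on C4 on each side, an atom whose bonds change: on the left at one end of the C4-C6 double bond, on the right on the ring atom that carries the new C5-C4 bond.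

A difference of 1.0 kcal/mol or less is too close to call; above that, the lower reaction energy is the more negative or less positive one; neither the kind of energy nor the level changes: each number is an electronic reaction energy at B3LYP-D3(BJ)/def2-SVP; the four numbers rest on the structures optimised in the gas phase; either member's reaction energy is a difference between the separate, relaxed molecules of the two sides: right-hand side less left-hand side. The methoxy member's reaction energy in the gas phase amounts to -63.3 kcal/mol, the methylseleno member's to -66.7 kcal/mol, so that the methylseleno member lies 3.4 kcal/mol lower. For the reaction energy in a conductor-like polarizable continuum model of toluene the calculation returns -61.9 kcal/mol for the methoxy member and -65.4 kcal/mol for the methylseleno member, so that the methylseleno member lies 3.5 kcal/mol lower. Run the methylseleno member's reaction forwards and the methoxy member's backwards, on paper: the energy of that exchange is the methylseleno member's reaction energy less the methoxy member's. From the gas phase to the conductor-like model of toluene, +1.4 kcal/mol is the shift of the methoxy member's reaction energy and +1.3 kcal/mol that of the methylseleno member's; that takes the difference from -3.4 kcal/mol to -3.5 kcal/mol: a change of 0.1 kcal/mol. For 381 pairs from 354 reactions of the class, 0.3 kcal/mol is the median size of a difference's change, 2.3 kcal/mol that of a reaction energy's shift; in eight pairs out of ten the change is 0.5 kcal/mol or less; 298 pairs can be ranked in the gas phase, and in the conductor-like model of toluene the ranking is unchanged in 288, reversed in none and lost, as too close, in 10; this pair was itself counted. For a pair of the class that was not counted, take the difference in the conductor-like model of toluene to be its value in the gas phase: within 0.5 kcal/mol of that value eight times out of ten; the ranking is kept in 288 of 298 ranked pairs; single reaction energies are shifted at least twice as much, 2.3 kcal/mol against 0.3 kcal/mol in the median; whether the continuum model is right in itself, these counts do not say. This pair: a change of 0.1 kcal/mol in the difference, within the 0.5 kcal/mol that covers eight pairs in ten; in the gas phase as in the conductor-like model of toluene, the lower reaction energy belongs to the methylseleno member.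

How often such an estimate holds was counted on some computed cases of the class; for further cases it may hold less often.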